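Which bonds have to be made and broken across `C[C:7](C)=[CH:4][CH2:6][O:3][S@@:1](=O)c1ccc(Cl)cc1>>C[C:7](C)([CH:4]=[CH2:6])[S:1](=O)(c1ccc(Cl)cc1)=[O:3]`? You make C7-S1 and you break C6-O3. As drawn, from left to right, this step is a [2,3] rearrangement of an allyl sulfinate to an allyl sulfone.

What do you have on the left? An allyl sulfinate, with a chain running from C7 through C4 and C6 to O3 and on to S1. C7 carries two methyl groups and a double bond to C4, C4 carries one hydrogen, and C6 is a methylene group joined to O3. S1 is a stereocentre as drawn, and it bears O3, a second oxygen through a double bond, and a chlorophenyl ring with the chlorine para to sulfur.

And on the right? An allyl sulfone, in which S1 is bonded to C7. C7 now bears S1 beside its two methyl groups and C4. C7-C4 drops to a single bond, and C4-C6 rises to a double bond, which gives a terminal vinyl group on C7. O3 has lost C6, and O3-S1 rises to a double bond, so S1 bears two doubly bonded oxygens, the chlorophenyl ring and C7. What do the reacting atoms form at the saddle point? S1, O3, C6, C4 and C7 form a ring of five atoms.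

All barriers rest on electronic energies from B3LYP-D3(BJ)/def2-SVP; no structure was relaxed in a solvent model: each such model acts on the gas-phase geometries as they are; each barrier stands above the reactant at its lowest located minimum. This step has a barrier of 30.9 kcal/mol in the gas phase and one of 27.4 kcal/mol in a conductor-like polarizable continuum model of acetonitrile, and the shift is -3.5 kcal/mol. Looking at all 98 counted steps of this class, the shift of the barrier has -3.2 kcal/mol as its median and -4.6 kcal/mol to -2.5 kcal/mol as the span of eight in ten; this step is not one of the counted; it lies within that span. With a further step of the class in view, its barrier in the gas phase less 3.2 kcal/mol stands for the one in the conductor-like model of acetonitrile; the margin on that is 1.4 kcal/mol, the farthest that the span runs from its median; what the margin covers is the shift's spread among the counted steps, not a model's error. Carried out on this step, the rule gives 30.9 kcal/mol less 3.2 kcal/mol, that is 27.7 kcal/mol, beside 27.4 kcal/mol computed in the conductor-like model of acetonitrile, and that leaves 0.3 kcal/mol, inside the margin; had nothing been taken off, 3.5 kcal/mol would lie between the two.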